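`C[C:1](C)=[CH:4]/[N:7]=[C:5](/N)O`

I start with the ring in which the bonds change: at the saddle point the reacting atoms C1, C4, N7 and C5 form a ring of four atoms. Now I read the structures. The reactant is `C[C:1](C)=[CH:4]/[N:7]=[C:5](/N)O`, an open chain. C1 carries two methyl groups and is doubly bonded to C4. C4 is singly bonded to N7. N7 is doubly bonded to C5. C5 carries an amino group and a hydroxyl group. The product is `C[C:1]1(C)[CH:4]=[N:7][C:5]1(N)O`.

I go through the bonds one at a time. C5-C1 forms, and that joins the two ends of the chain. C1-C4 drops to a single bond. C4-N7 rises to a double bond. C5-N7 drops to a single bond. That is four bonds, all in the same step. I commit to that and move on.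

Now I need an energy, and an energy needs a convention. Here barriers are counted from the minimum at the reactant end of the path; unless something else is named they are given in electronic energy, in the gas phase, at B3LYP-D3(BJ)/def2-SVP. The saddle point and the minima on both sides were optimised at that level. Every other level is a single point on those geometries.

What is open? How much does the barrier move when the dispersion term is taken away? How much does it move when I go to the other level with its other basis set? And how high is the barrier at each level?

Shifts come before barriers. I take the dispersion term to begin with: at B3LYP-D3(BJ)/def2-SVP, in electronic energy, the D3(BJ) dispersion term moves the barrier, counted from the minimum at the reactant end of the path, by 0.7 kcal/mol, which counts as about the same.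

Next comes the change of level. The calculation gives this result: set against B3LYP-D3(BJ)/def2-SVP, ωB97M-V/def2-TZVP//B3LYP-D3(BJ)/def2-SVP moves the barrier, counted from the minimum at the reactant end of the path, by 0.7 kcal/mol, which counts as about the same, both in electronic energy in the gas phase.

Both shifts are told. The barriers themselves remain, in the same order of levels. According to the calculation, with the saddle point and the minima on both sides kept as optimised at B3LYP-D3(BJ)/def2-SVP, the barrier in electronic energy above the minimum at the reactant end of the path in the gas phase comes to 54.6 kcal/mol at B3LYP-D3(BJ)/def2-SVP, 55.3 kcal/mol at B3LYP/def2-SVP and 53.9 kcal/mol at ωB97M-V/def2-TZVP.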